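`N[c:6]1[n:15][cH:5][cH:2][cH:8][n:9]1>>N[C:6]1=[N:15][C@H:5]2[N:9]1[CH:8]=[CH:2]2` and `n1[n:7][cH:1][cH:10][cH:4][cH:11]1>>N1=[CH:11][CH2:4][C+:10]=[CH:1][N-:7]1`. Of the ring closure across the aminopyrimidine and the shift of a hydrogen between neighbouring carbons of pyridazine, which has the higher barrier in electronic energy, and which in free energy?

The first reaction starts from an aminopyrimidine, `Nc1ncccn1`. It is one six-membered ring drawn with aromatic bonds, holding two nitrogens and four carbons. The carbon between the two nitrogens bears an amino group, and each of the other three carbons bears one hydrogen.

Going round the ring by label, C6 is the carbon with the amino group and N15 is joined to it. Then come C5, C2 and C8, each with its hydrogen, and N9 is joined to both C8 and C6. C5 and N9 are separated by two ring atoms on either way round.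

One bond forms, C5-N9, and none breaks. The new bond runs across the ring and divides it. The product `N[C:6]1=[N:15][C@@H:5]2[CH:2]=[CH:8][N:9]12` is a bicycle of two four-membered rings that share the new bond. On one side of it lie C2 and C8, on the other C6 and N15.

The drawn bonds rearrange around the new one. C6-N15 rises to a double bond, and C2-C8 rises to a double bond. C5-C2 drops to a single bond, N15-C5 drops to a single bond, C8-N9 drops to a single bond and C6-N9 drops to a single bond. C5 now has four single bonds, to N15, C2, N9 and its hydrogen, and is drawn as a stereocentre. N9 has three single bonds to carbon. The amino group stays on C6 with both of its hydrogens, and the three ring hydrogens stay on C5, C2 and C8.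

The second reaction starts from pyridazine, `c1ccnnc1`. It too is one six-membered ring drawn with aromatic bonds, here with two nitrogens next to each other and four carbons, each with one hydrogen. It bears no substituent.

By label, N7 is one of the two nitrogens and C1 is the carbon joined to it. Then come C10, C4 and C11, and C11 is joined to the unlabelled nitrogen. H10 is the hydrogen on C10.

C10-H10 breaks and C4-H10 forms. The hydrogen moves from one ring carbon to its neighbour, and the ring itself stays six-membered. In the product `[C+:10]1=[CH:1][N-:7]N=[CH:11][CH2:4]1` C4 carries two hydrogens and is a methylene group, while C10 carries none. C10 is drawn with a positive formal charge and N7 with a negative one.

The other drawn bonds of pyridazine change as well. C1-C10 rises to a double bond. C4-C10 drops to a single bond, C4-C11 drops to a single bond and N7-C1 drops to a single bond. C11 is drawn with a double bond to the unlabelled nitrogen.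

Bonds to hydrogen can be counted off the drawings. The aminopyrimidine has five, and its bicyclic product has the same five. Pyridazine has four, and its product again has four, two of them on C4.

The two reactions are alike in several things. Each starting molecule is a six-membered ring with two nitrogens and four carbons, each reaction gives up the aromatic drawing of its ring, and each product is an isomer of its starting molecule.

They are unalike in others. The nitrogens are apart in the aminopyrimidine and adjacent in pyridazine. The aminopyrimidine has an amino group and pyridazine has none. The closure turns one ring into two and leaves all atoms uncharged, while the hydrogen shift keeps one ring and ends with two formal charges. The closure leaves every hydrogen on its atom, and the shift moves one.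

Read off the drawings, one or more of the bonds that form or break in the second reaction end at a hydrogen atom, in the first reaction none does; both start from one molecule and end as one.

Each barrier is counted from the minimum at the reactant end of the path; all stand at ωB97M-V/def2-TZVP on geometries from B3LYP-D3(BJ)/def2-SVP in the gas phase. Zero-point and thermal terms come from a frequency calculation at B3LYP-D3(BJ)/def2-SVP, at 298.15 K.

From electronic energy to free energy, the first reaction's barrier in kcal/mol reads 98.4 (electronic energy), 95.2 (zero-point energy added), 95.3 (enthalpy), 95.0 (free energy, harmonic, 1 atm), 95.0 (free energy, low modes after Grimme, 1 M). For the second reaction, in kcal/mol: 98.8 in electronic energy, 94.2 with zero-point energy, 94.3 as an enthalpy, 93.7 as a free energy (harmonic, 1 atm), 93.7 as a free energy (low modes after Grimme, 1 M).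

Moving the standard state from 1 atm to 1 M leaves both free-energy barriers as they are: in each reaction one species goes in and one saddle point comes out. Apart from the standard state, the last step moves the first reaction's barrier by 0.0 and the second's by 0.0 kcal/mol: the low modes' treatment after Grimme.

For a closure between a ring carbon and a ring nitrogen, with every hydrogen left where it was, among the 5,257 reactions from one molecule with no hydrogen among the atoms whose bonds form or break the zero-point step has a median of -1.9 and its first and last tenth at -3.3 and -0.8 kcal/mol: the first reaction's, -3.2 kcal/mol, lies between these two tenths. In pyridazine the hydrogen passes from one ring carbon to the next, and among the 830 reactions from one molecule, where a hydrogen goes from carbon to carbon, the zero-point step has a median of -3.7 and its first and last tenth at -5.2 and -2.7 kcal/mol: the second reaction's, -4.6 kcal/mol, lies between these two tenths.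

Closure and hydrogen shift side by side: adding zero-point energy moves the second reaction's barrier by -4.6 and the first reaction's by -3.2 kcal/mol: the second reaction's step is the lower by 1.4 kcal/mol. Two of the aminopyrimidine's bonds to hydrogen sit on the amino group and three on the ring, pyridazine's four all on ring carbons, and above 2,500 cm-1 the first reaction has five modes in the reactant and five at the saddle point, the second four and three; in both the first count equals the number of bonds to hydrogen atoms. C10-H10 is the bond that breaks in pyridazine, and the modes above 2,500 cm-1 move the first reaction's barrier by -0.2 and the second's by -4.7 kcal/mol: the second reaction's part is the lower by 4.5 kcal/mol; all other modes together move the first's by -3.0 and the second's by +0.1 kcal/mol. For the closure and the hydrogen shift taken as a pair, as in 79 of 100 pairs of this kind, the reaction with a hydrogen among the atoms whose bonds form or break has the lower zero-point step. The modes above 2,500 cm-1 are the stretches of the bonds to hydrogen; in the second reaction the hydrogen whose bond breaks has no such stretch at the saddle point, and that stretch's zero-point energy comes off the barrier.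

With the ring closure of the aminopyrimidine beside the hydrogen shift of pyridazine, in electronic energy the two barriers lie within 1.0 kcal/mol of each other; in free energy (low modes after Grimme, 1 M) the first reaction's is the higher by 1.3 kcal/mol.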